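Bonds to track in `C/[N:7]=[N+:2](\C)[N-:8]C(=O)C(F)(F)F.C[C:3](CC#N)=[CH2:1]>>C[N:7]1[N:2](C)[N:8](C(=O)C(F)(F)F)[CH2:1][C@:3]1(C)CC#N`: N7-C3 and N8-C1 are the two new ones. The step drawn here, read from left to right, is a 1,3-dipolar cycloaddition of an azimine to an alkene. N7-N2 drops to a single bond, and C3-C1 drops to a single bond as well. C1 is the methylene end of the alkene, and C3 carries a methyl group and the cyanomethyl chain. N7 and N2 each carry a methyl group, and N8 carries the trifluoroacetyl group. The product ring has five atoms: N7, N2, N8, C1 and C3. The saddle point in question is the exo one, with methyl as the reference group on the alkene.

Now the questions for these notes. How high is the barrier of this one saddle point? How many numbers can honestly carry that name? What does each change in the kind of energy do to it, and what happens when the zero moves?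

Convention for these notes: energies are given in electronic energy at ωB97M-V/def2-TZVP//B3LYP-D3(BJ)/def2-SVP in the gas phase, unless something else is named, and a barrier is counted from the separated molecules. The calculation gives a barrier in electronic energy above the separated molecules at ωB97M-V/def2-TZVP//B3LYP-D3(BJ)/def2-SVP in the gas phase that comes to 11.0 kcal/mol. Then the ladder of energy kinds, one rung at a time. The next rung is a barrier in electronic energy with zero-point energy above the separated molecules at ωB97M-V/def2-TZVP//B3LYP-D3(BJ)/def2-SVP in the gas phase that comes to 12.6 kcal/mol. After it comes a barrier in enthalpy above the separated molecules at ωB97M-V/def2-TZVP//B3LYP-D3(BJ)/def2-SVP in the gas phase that comes to 11.8 kcal/mol. Then stands a barrier in free energy (harmonic, 1 atm) above the separated molecules at ωB97M-V/def2-TZVP//B3LYP-D3(BJ)/def2-SVP in the gas phase that comes to 27.2 kcal/mol.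

Grimme's treatment of low modes gives each vibration an entropy between that of a harmonic oscillator and that of a free rotor, closer to the rotor the softer the vibration, while zero-point energy and enthalpy stay harmonic. The saddle point treated that way has a barrier in free energy (low modes after Grimme, 1 atm) above the separated molecules at ωB97M-V/def2-TZVP//B3LYP-D3(BJ)/def2-SVP in the gas phase that comes to 27.5 kcal/mol. Switching the standard state is the final rung. The harmonic treatment then leaves a barrier in free energy (harmonic, 1 M) above the separated molecules at ωB97M-V/def2-TZVP//B3LYP-D3(BJ)/def2-SVP in the gas phase that comes to 25.3 kcal/mol. Grimme's treatment then leaves a barrier in free energy (low modes after Grimme, 1 M) above the separated molecules at ωB97M-V/def2-TZVP//B3LYP-D3(BJ)/def2-SVP in the gas phase that comes to 25.6 kcal/mol.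

Up to here every number has counted from the separated molecules. The two partners can also sit together as a complex, and that minimum at the reactant end of the path is a zero of its own. How far apart do the two zeros lie? Counted from the complex of the two partners the barrier in electronic energy at B3LYP-D3(BJ)/def2-SVP in the gas phase is 13.8 kcal/mol higher than counted from the separated molecules. One caution: in a basis of this size each partner borrows the other's basis functions once the two are close, which lowers the complex and the transition state by a few kcal/mol against the separated molecules (basis-set superposition).

The optimised path shows a barrier in electronic energy above the complex of the two partners at ωB97M-V/def2-TZVP//B3LYP-D3(BJ)/def2-SVP in the gas phase that comes to 21.0 kcal/mol. The free-energy end of the ladder holds a barrier in free energy (harmonic, 1 M) above the complex of the two partners at ωB97M-V/def2-TZVP//B3LYP-D3(BJ)/def2-SVP in the gas phase that comes to 22.9 kcal/mol. Grimme's treatment gives a barrier in free energy (low modes after Grimme, 1 M) above the complex of the two partners at ωB97M-V/def2-TZVP//B3LYP-D3(BJ)/def2-SVP in the gas phase that comes to 22.6 kcal/mol.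

Where does the step lead? The step shows a reaction energy in electronic energy between the minima at the two ends of the path at B3LYP-D3(BJ)/def2-SVP in the gas phase that comes to -26.3 kcal/mol. The step ends with a reaction energy in electronic energy between the minima at the two ends of the path at ωB97M-V/def2-TZVP//B3LYP-D3(BJ)/def2-SVP in the gas phase that comes to -30.2 kcal/mol.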